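Read from the drawn structure, the reactant `[H]/[N:1]=[CH:6]\[C:5](C)=[CH:2]\O` is an open chain of four reacting atoms. N1 is an imine nitrogen that carries one hydrogen and is doubly bonded to C6. C6 bears one hydrogen and is joined to C5, the carbon that holds the methyl group. C5 in turn is doubly bonded to C2, and C2 carries the hydroxyl group and one hydrogen. The two ends of this chain, N1 and C2, are unconnected in the reactant. In the product `C[C:5]1=[CH:6][NH:1][CH:2]1O` they are bonded, so a ring has closed.

The drawing also fixes the remaining changes. C2-N1 forms. C5-C2 drops to a single bond, C5-C6 rises to a double bond, and C6-N1 drops to a single bond. The methyl group stays on C5 and the hydroxyl group stays on C2, which in the product is bonded to the nitrogen as well. At the saddle point the reacting atoms form a ring of four atoms. The saddle point and the minima on both sides of it were optimised at B3LYP-D3(BJ)/def2-SVP; each of the other levels enters as a single point on those geometries.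

Two questions are open for this case. How high is the barrier to this closure? By how much does that number move when the level is changed while the geometries are kept?

A convention is needed before any energy is quoted: barriers are counted from the minimum at the reactant end of the path; unless something else is named they are given in electronic energy, in the gas phase, at B3LYP-D3(BJ)/def2-SVP. For the closure, the calculation gives the following account: with the saddle point and the minima on both sides kept as optimised at B3LYP-D3(BJ)/def2-SVP, the barrier in electronic energy above the minimum at the reactant end of the path in the gas phase comes to 45.8 kcal/mol at B3LYP-D3(BJ)/def2-SVP, 45.6 kcal/mol at B3LYP/def2-SVP and 46.5 kcal/mol at M06-2X/def2-TZVP.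

The energy of the closed product against the open chain is a separate matter. At the geometry's own level the calculation gives a reaction energy of 18.9 kcal/mol in electronic energy between the minima at the two ends of the path at B3LYP-D3(BJ)/def2-SVP in the gas phase. The next level yields a reaction energy of 18.3 kcal/mol in electronic energy between the minima at the two ends of the path at B3LYP/def2-SVP//B3LYP-D3(BJ)/def2-SVP in the gas phase. The third level yields a reaction energy of 16.1 kcal/mol in electronic energy between the minima at the two ends of the path at M06-2X/def2-TZVP//B3LYP-D3(BJ)/def2-SVP in the gas phase.

There remain the shifts of the barrier, taken in the same order of levels. According to the calculation, set against B3LYP-D3(BJ)/def2-SVP, B3LYP/def2-SVP//B3LYP-D3(BJ)/def2-SVP moves the barrier, counted from the minimum at the reactant end of the path, by 0.1 kcal/mol, which counts as about the same, both in electronic energy in the gas phase. For the third level, set against B3LYP-D3(BJ)/def2-SVP, M06-2X/def2-TZVP//B3LYP-D3(BJ)/def2-SVP moves the barrier, counted from the minimum at the reactant end of the path, by 0.7 kcal/mol, which counts as about the same, both in electronic energy in the gas phase.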